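`Fc1cc(F)cc([C:8](=[O:1])[SiH3:6])c1>>Fc1cc(F)cc([C:8][O:1][SiH3:6])c1`

`c1coc([C:8](=[O:1])[SiH3:6])n1>>c1coc([C:8][O:1][SiH3:6])n1`

As drawn, from left to right, either reaction is a 1,2-shift of silicon from carbon to oxygen in an acylsilane.

The two acylsilanes differ in one group, the ring on C8. The 3,5-difluorophenyl member carries a six-membered carbon ring with a fluorine on each of the two positions meta to C8. The oxazol-2-yl member carries a five-membered ring of three carbons, one oxygen and one nitrogen, bound to C8 through the ring carbon that stands between the oxygen and the nitrogen. The rest of each molecule is drawn alike: C8 is a carbonyl carbon, double-bonded to O1 and singly bonded to the ring and to Si6, and Si6 bears three hydrogens. In both reactions Si6-O1 forms, Si6-C8 breaks, and C8-O1 drops to a single bond. The varied ring is bonded directly to C8, an atom that gives up a bond, and no bond within either ring forms or breaks. Each product is a siloxycarbene: C8 is drawn with two bonds, one to the ring and one to O1, and O1 now links C8 to Si6.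

At 1.0 kcal/mol or less a gap counts as too close to call; the two barriers have the same kind of zero: the reactant at its lowest located minimum; the barriers are given in electronic energy, in the gas phase; each structure is the one optimised at B3LYP-D3(BJ)/def2-SVP, whatever the level of its energy.

At B3LYP-D3(BJ)/def2-SVP, the 3,5-difluorophenyl member has a barrier of 35.8 kcal/mol and the oxazol-2-yl member one of 39.4 kcal/mol; between the two lies a gap of 3.6 kcal/mol, the 3,5-difluorophenyl member being the lower.

The 3,5-difluorophenyl member's barrier stands at 29.2 kcal/mol and the oxazol-2-yl member's at 33.5 kcal/mol at ωB97M-V/def2-TZVP, a gap of 4.3 kcal/mol with the 3,5-difluorophenyl member as the lower.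

The 3,5-difluorophenyl member's barrier moves by -6.6 kcal/mol from B3LYP-D3(BJ)/def2-SVP to ωB97M-V/def2-TZVP, the oxazol-2-yl member's by -5.9 kcal/mol; the oxazol-2-yl member's barrier less the 3,5-difluorophenyl member's makes a gap of +3.6 kcal/mol before the change and of +4.3 kcal/mol after, a move of 0.7 kcal/mol.

With 98 pairs of 80 reactions of this class counted, a single barrier moves by a median of 6.8 kcal/mol, the gap of a pair by a median of 0.5 kcal/mol, signs left aside; eight of ten gaps stay within 1.0 kcal/mol; of the 60 pairs whose gap is called at B3LYP-D3(BJ)/def2-SVP, the order at ωB97M-V/def2-TZVP is the same in 54, the reverse in none and too close to call in 6; the count takes in this pair too.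

Should a further pair of this class come up, take the gap at B3LYP-D3(BJ)/def2-SVP as the estimate of the gap at ωB97M-V/def2-TZVP, usually to within 1.0 kcal/mol; a barrier by itself moves by 6.8 kcal/mol in the median, at least twice as far as a gap (0.5 kcal/mol); none of these numbers says how accurate either level is.

Here the gap moves by 0.7 kcal/mol, which is within the allowance of 1.0 kcal/mol; and the order stands: the lower barrier is the 3,5-difluorophenyl member's at B3LYP-D3(BJ)/def2-SVP and at ωB97M-V/def2-TZVP.

How often such an estimate holds was counted on some computed cases of the class; for further cases it may hold less often.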